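A: How far does the barrier of this step differ from one level of theory to another?

B: Begin with the bonds in `CCC(=O)[N-:7][N+:4](C)=[CH2:1].c1coc([C:8]#[CH:5])c1>>CCC(=O)[N:7]1[N:4](C)[CH2:1][CH:5]=[C:8]1c1ccco1`. Two new bonds have to be made. C1-C5 forms between the methylene end of the first reactant and the terminal alkyne carbon. N7-C8 forms between the negatively charged nitrogen and the alkyne carbon that carries the furan ring. C1-N4 drops to a single bond, and C5-C8, drawn as a triple bond, ends as the double bond of the product. That product has a five-membered ring of N7, N4, C1, C5 and C8. The step drawn here, read from left to right, is a 1,3-dipolar cycloaddition of an azomethine imine to an alkyne.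

The saddle point and the minima on both sides were optimised at B3LYP-D3(BJ)/def2-SVP, and every other level is a single point on those structures. So what does each other level do to the barrier, and how high is the barrier at each one? And what becomes of the reaction energy?

For all that comes next, the level is B3LYP-D3(BJ)/def2-SVP in the gas phase, the energies are given in electronic energy and a barrier is counted from the separated molecules, unless something else is named.

Take the shifts in turn, and begin with the same functional in another basis set: going from B3LYP-D3(BJ)/def2-SVP to B3LYP-D3(BJ)/def2-TZVP//B3LYP-D3(BJ)/def2-SVP, in electronic energy in the gas phase, raises the barrier, counted from the separated molecules, by 3.3 kcal/mol. Next come two levels that share a basis set. For the first of the pair, going from B3LYP-D3(BJ)/def2-SVP to B3LYP/6-31G(d)//B3LYP-D3(BJ)/def2-SVP, in electronic energy in the gas phase, raises the barrier, counted from the separated molecules, by 8.8 kcal/mol. For its partner, going from B3LYP-D3(BJ)/def2-SVP to M06-2X/6-31G(d)//B3LYP-D3(BJ)/def2-SVP, in electronic energy in the gas phase, raises the barrier, counted from the separated molecules, by 3.6 kcal/mol. The remaining level returns to the basis set of the opening shift, with another functional: going from B3LYP-D3(BJ)/def2-SVP to ωB97X-D/def2-TZVP//B3LYP-D3(BJ)/def2-SVP, in electronic energy in the gas phase, raises the barrier, counted from the separated molecules, by 6.4 kcal/mol.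

Now the barriers themselves, in the same order. The calculation starts from a barrier that comes to 5.8 kcal/mol above the separated molecules, in electronic energy at B3LYP-D3(BJ)/def2-SVP in the gas phase. Beside it stands a barrier that comes to 9.1 kcal/mol above the separated molecules, in electronic energy at B3LYP-D3(BJ)/def2-TZVP//B3LYP-D3(BJ)/def2-SVP in the gas phase. The pair with the shared basis set has a barrier that comes to 14.6 kcal/mol above the separated molecules, in electronic energy at B3LYP/6-31G(d)//B3LYP-D3(BJ)/def2-SVP in the gas phase. Its second member has a barrier that comes to 9.4 kcal/mol above the separated molecules, in electronic energy at M06-2X/6-31G(d)//B3LYP-D3(BJ)/def2-SVP in the gas phase. The list closes with a barrier that comes to 12.2 kcal/mol above the separated molecules, in electronic energy at ωB97X-D/def2-TZVP//B3LYP-D3(BJ)/def2-SVP in the gas phase.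

The reaction energies take the same path through the levels. The computed starting value is a -64.5 kcal/mol reaction energy between the separate, relaxed molecules of the two sides, in electronic energy at B3LYP-D3(BJ)/def2-SVP in the gas phase. Then comes a -55.6 kcal/mol reaction energy between the separate, relaxed molecules of the two sides, in electronic energy at B3LYP-D3(BJ)/def2-TZVP//B3LYP-D3(BJ)/def2-SVP in the gas phase. The pair with the shared basis set opens with a -55.9 kcal/mol reaction energy between the separate, relaxed molecules of the two sides, in electronic energy at B3LYP/6-31G(d)//B3LYP-D3(BJ)/def2-SVP in the gas phase. Its second member has a -67.8 kcal/mol reaction energy between the separate, relaxed molecules of the two sides, in electronic energy at M06-2X/6-31G(d)//B3LYP-D3(BJ)/def2-SVP in the gas phase. The list closes with a -62.7 kcal/mol reaction energy between the separate, relaxed molecules of the two sides, in electronic energy at ωB97X-D/def2-TZVP//B3LYP-D3(BJ)/def2-SVP in the gas phase.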